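In `N#Cc1ccc([N:5]=[N+:4]=[N-:8])cc1.C[C:6]#[CH:2]>>C[c:6]1[n:5](-c2ccc(C#N)cc2)[n:4][n:8][cH:2]1`, the terminal nitrogen N5 of the azide carries the para-cyanophenyl ring, and N8 is the bare far end of the chain, with N4 between them. On the alkyne, C6 carries the methyl group and C2 carries a hydrogen. Two bonds form, N5-C6 and N8-C2. The product ring holds C6, N5, N4, N8 and C2, with the methyl group and the aryl ring on neighbouring atoms.

The step drawn here, read from left to right, is a 1,3-dipolar cycloaddition of an azide to an alkyne.

From the structures one would expect the cost of distortion to be the main part of the climb. The forecaster reasoned that the azide would have to bend at N4 and the alkyne at both ends. The cyano group should trim the barrier a little by bringing the acceptor orbital of the azide toward the donor orbital of the alkyne. The methyl group on C6 should add a mild cost beside the aryl ring, and the forecaster thought that pairing C6 with the nucleophilic N5 should carry a mild polarity penalty, which is probably mistaken, as the methyl group makes C2 rather than C6 the more nucleophilic end of the alkyne. The forecaster concluded that the assist and the penalties would roughly offset each other. For the overall energy change, the forecaster reasoned that two pi bonds would be traded for two new sigma bonds. It expected the new triazole ring and the loss of the unstable azide unit to make the step exothermic. Electronic energies without thermal corrections should make the step look even more so.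

Now the energies. Here the level is ωB97M-V/def2-TZVP//B3LYP-D3(BJ)/def2-SVP in the gas phase, energies are told in electronic energy and a barrier is measured from the separated molecules, save where something else is named. The calculation gives a barrier that comes to 20.0 kcal/mol above the separated molecules, in electronic energy at ωB97M-V/def2-TZVP//B3LYP-D3(BJ)/def2-SVP in the gas phase. The blind forecast of 25.5 kcal/mol for the barrier in electronic energy above the separated molecules at ωB97M-V/def2-TZVP//B3LYP-D3(BJ)/def2-SVP in the gas phase proved 5.5 kcal/mol too high.

The same saddle point can be quoted in other kinds of energy. Inclusion of zero-point energy leads to a barrier that comes to 20.9 kcal/mol above the separated molecules, in electronic energy with zero-point energy at ωB97M-V/def2-TZVP//B3LYP-D3(BJ)/def2-SVP in the gas phase. The next kind of energy brings a barrier that comes to 20.4 kcal/mol above the separated molecules, in enthalpy at ωB97M-V/def2-TZVP//B3LYP-D3(BJ)/def2-SVP in the gas phase. The harmonic treatment of the vibrations then yields a barrier that comes to 31.7 kcal/mol above the separated molecules, in free energy (harmonic, 1 atm) at ωB97M-V/def2-TZVP//B3LYP-D3(BJ)/def2-SVP in the gas phase.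

The treatment of low modes after Grimme places the entropy of each vibration between that of a harmonic oscillator and that of a free rotor, closer to the rotor the softer the vibration, while zero-point energy and enthalpy stay harmonic. This treatment yields a barrier that comes to 32.5 kcal/mol above the separated molecules, in free energy (low modes after Grimme, 1 atm) at ωB97M-V/def2-TZVP//B3LYP-D3(BJ)/def2-SVP in the gas phase. A change of standard state leaves a barrier that comes to 30.6 kcal/mol above the separated molecules, in free energy (low modes after Grimme, 1 M) at ωB97M-V/def2-TZVP//B3LYP-D3(BJ)/def2-SVP in the gas phase. The harmonic treatment in that standard state has a barrier that comes to 29.8 kcal/mol above the separated molecules, in free energy (harmonic, 1 M) at ωB97M-V/def2-TZVP//B3LYP-D3(BJ)/def2-SVP in the gas phase.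

What remains is where the step leads. The path has a -64.5 kcal/mol reaction energy between the minima at the two ends of the path, in electronic energy at ωB97M-V/def2-TZVP//B3LYP-D3(BJ)/def2-SVP in the gas phase. The geometry level alone has a -62.5 kcal/mol reaction energy between the minima at the two ends of the path, in electronic energy at B3LYP-D3(BJ)/def2-SVP in the gas phase. The calculation finds a -69.3 kcal/mol reaction energy between the separate, relaxed molecules of the two sides, in electronic energy at ωB97M-V/def2-TZVP//B3LYP-D3(BJ)/def2-SVP in the gas phase. The blind forecast of -62.0 kcal/mol for the reaction energy in electronic energy between the separate, relaxed molecules of the two sides at ωB97M-V/def2-TZVP//B3LYP-D3(BJ)/def2-SVP in the gas phase proved 7.3 kcal/mol too high.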